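`O[C@@H]1c2ccccc2[C:3](=[O:8])[C@@H]1c1ccccc1.[FeH2:5]<-1<-2(<-[C-]#[O+])<-[P](CC[NH:4]1CC[P:6]2(C)C)(C)C`

Both sides of this step keep the Fe5-H5a bond, the Fe5-N4 bond and the N4-H4 bond, and on the organic partner the hydroxy and phenyl groups stay on their five-membered ring with its fused benzene. Here is the step: `O[C@@H]1c2ccccc2[C:3](=[O:8])[C@@H]1c1ccccc1.[FeH2:5]<-1<-2(<-[C-]#[O+])<-[P](CC[NH:4]1CC[P:6]2(C)C)(C)C>>[FeH+:5]<-1<-2(<-[C-]#[O+])<-[NH:4](CC[P:6]2(C)C)CC[P]1(C)C.O[C@@H]1c2ccccc2[C@H:3]([O-:8])[C@@H]1c1ccccc1`

Start by reading the metal. Arrows in the drawing mark ligands that give both electrons of the bond. In the starting complex Fe5 bears carbon monoxide and an amine pincer with two dimethylphosphino arms, and the hydrides H5a and H5b sit on it too. The acceptor is the ketone unit C3-O8, with the phenyl group on the ring carbon next to C3. In the drawing C3-H5b forms, and Fe5-H5b breaks. In kind, the step is a hydride transfer from iron to a carbonyl carbon, which gives an ion pair. At the start the two molecules form a single complex. OrbMol v2 (a neural network potential) gave both geometries and energies. All three points were computed as singlets.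

The forecaster was given the drawing, the kind of step, the method and a note on the starting form, but no number. The forecaster judged the metal electron-rich, with the phosphines and the amine feeding Fe5, and it took the hydride H5a to weaken Fe5-H5b, though the carbon monoxide withdrew a little. It reasoned that H4 could hold O8 as C3 took the hydride, and that a barrier with no ligand needing to leave first should stay modest. It counted some cost for the aryl ketone, conjugated and a little hindered by the neighbouring phenyl, but expected the ring hydroxy to help, either by reaching O8 or through its dipole. It accepted that separating charge in the gas phase was normally expensive, yet judged that the alkoxide stayed tightly held against the cationic metal fragment, and it expected a mildly uphill step. From that it reasoned that the saddle point should come somewhat late, with Fe5-H5b stretched and the new bond to H5b still well longer than a finished one, and it placed the barrier only a little above the product.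

Now for the saddle point. C3-H5b is 1.59 Å at the top, while at the top Fe5-H5b stands at 1.64 Å. The guess for C3-H5b in the transition structure, 1.55 Å, was 0.04 Å too short, and on Fe5-H5b at the saddle the forecaster named 1.70 Å, which is 0.06 Å too long. O8···H4 is 1.97 Å at the top, and N4-H4 is 1.03 Å at the top. O8-C3 is 1.25 Å at the top, and Fe5-H5a stands at 1.54 Å at the top. Fe5-N4 is 2.07 Å at the top, and at the top Fe5-P6 measures 2.20 Å. Bond lengths at the start and the end are left out, as too few were checked.

OrbMol v2 was fitted to ωB97M-V/def2-TZVPD, and a small network taught at this level on like steps corrected its electronic energies. Zero-point energy is left out of the electronic energies, while a hydrogen moves in this step. Gas-phase electronic energy is meant, counted from the first minimum. The step takes a climb of 5.6 kcal/mol to the saddle point. The start is one located arrangement of the partners, in one conformer, which need not be the lowest. The guess for the barrier, 11.0 kcal/mol, ended up 5.4 kcal/mol too high. The end lies 3.4 kcal/mol above the start, and the guess for end minus start, 5.0 kcal/mol, ended up 1.6 kcal/mol too high. The profile also holds a return barrier of 2.2 kcal/mol. One barrier of the step, forward or back, is near the method's error. The step ends at an ion pair, in which O8 is held by H4 on N4. It is not drawn, but at the end H5b is still held by Fe5 as well.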